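In `[H]/[N:2]=[C:3](\C)N(N)[CH2:1][CH2:7][OH:6]>>C[C:3]1([NH2:2])N(N)[CH2:1]1.[O:6]=[CH2:7]` you have to make C1-C3 and N2-H6, and you have to break C1-C7 and O6-H6. What is called its class here: steps of two public data sets, computed anew, whose bonds form, break and change in order between the same elements and in the same pattern as this one's.

What are you looking at on the left? One open-chain molecule, an amidine. C3 carries a methyl group, a double bond to N2 and a single bond to an unlabelled nitrogen. N2 bears one hydrogen. That unlabelled nitrogen has three neighbours: C3, an amino group of its own, and C1. C1 is a methylene joined to C7, another methylene, and C7 holds the hydroxyl oxygen O6, with H6 on it.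

Where do the changes lie? Start at the alcohol end. O6-H6 breaks, and H6 ends up on N2, where the new N2-H6 bond forms. C7-O6 rises to a double bond. C1-C7 breaks, so the chain is cut between its two methylene carbons. C1 forms its new bond to C3, and C3-N2 drops to a single bond. How many atoms does that involve? At the saddle point the reacting atoms form a ring of six atoms: C1, C3, N2, H6, O6 and C7.

What comes out? Two molecules. One is formaldehyde, from C7 and O6. The other is an aziridine, with a new three-membered ring of C1, C3 and the unlabelled nitrogen; C3 now bears the methyl group and an amino group built on N2, and the ring nitrogen keeps its amino group.

Electronic energies in the gas phase, barriers from the minimum at the reactant end of the path; both levels on geometries from B3LYP-D3(BJ)/def2-SVP. 73.1 kcal/mol at M06-2X/def2-TZVP, 72.7 kcal/mol at ωB97M-V/def2-TZVP: this step's barrier moves by -0.4 kcal/mol between the two. The 31 steps of its class computed alike show -0.4 kcal/mol in the median for that change, eight of ten between -1.3 kcal/mol and +0.8 kcal/mol: this step lies inside that span. A small median move, -0.4 kcal/mol: what counts on a next step of this class computed alike is the allowance, 1.2 kcal/mol around the barrier at M06-2X/def2-TZVP with the median added: it held in eight of ten or more of these steps. For this step too the sum came within the allowance: 72.7 kcal/mol, 0.0 kcal/mol from its barrier at ωB97M-V/def2-TZVP; taken as it is, the barrier at M06-2X/def2-TZVP misses that at ωB97M-V/def2-TZVP by 0.4 kcal/mol; this step is itself among the 31 steps counted.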